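The forecaster saw the structures and the bonds that change, and it saw no number from the calculation. The drawing it worked from is `N#Cc1cccc([N:9]=[N+:3]=[N-:6])c1.FC(F)(F)C[C:4]#[CH:7]>>N#Cc1cccc(-[n:9]2[n:3][n:6][cH:7][c:4]2CC(F)(F)F)c1`. The step drawn here, read from left to right, is a 1,3-dipolar cycloaddition of an azide to an alkyne. Partner A is `N#Cc1cccc([N:9]=[N+:3]=[N-:6])c1`, which bears N3, N6 and N9, and partner B is `[CH:7]#[C:4]CC(F)(F)F`, which bears C4 and C7.

Read off the drawing, N9 carries the aromatic ring, N3 stands in the middle of the azide and N6 is its open end. The aromatic ring of partner A also carries a cyano group, meta to the azide. On partner B, C7 is the alkyne carbon that bears hydrogen, and C4 bears a methylene group that leads on to the trifluoromethyl group. Two bonds form: N9-C4 and N6-C7. The product has a five-membered ring with three nitrogens in a row. The aromatic ring and the trifluoroethyl group end up on neighbouring ring atoms.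

From these structures the forecaster thought the alkyne unactivated. It thought the aromatic ring on the azide only a weak help. The forecaster expected the cyano group to lower the azide's orbitals a little. It expected the trifluoromethyl group to activate the triple bond mildly from one carbon away. The forecaster concluded that neither effect would be large, and it guessed a free-energy barrier from the complex of the two partners on that reasoning. For the geometry, the forecaster expected N6-C7 to be the shorter forming bond because C7 would be the open end of the alkyne. It reasoned that N9-C4 should be the longer one because the two substituents would have to end up side by side. It guessed a length for each of them. The forecaster judged that the transition state would be central with both bonds still long and the azide only beginning to bend.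

How high is the climb? For the energies, unless something else is named, barriers are counted from the complex of the two partners and given in free energy (harmonic, 1 atm), in the gas phase, at ωB97M-V/def2-TZVP//B3LYP-D3(BJ)/def2-SVP. Seen from the separated molecules, the calculation has a barrier that comes to 13.4 kcal/mol in electronic energy above the separated molecules at B3LYP-D3(BJ)/def2-SVP in the gas phase. From the complex, the figure is a barrier that comes to 27.1 kcal/mol in free energy (harmonic, 1 atm) above the complex of the two partners at ωB97M-V/def2-TZVP//B3LYP-D3(BJ)/def2-SVP in the gas phase. The blind forecast of 26.0 kcal/mol for the barrier in free energy (harmonic, 1 atm) above the complex of the two partners at ωB97M-V/def2-TZVP//B3LYP-D3(BJ)/def2-SVP in the gas phase lies 1.1 kcal/mol under the calculated value and counts as a hit. Across the whole step the calculation has a -58.0 kcal/mol reaction energy in free energy (harmonic, 1 atm) between the minima at the two ends of the path at ωB97M-V/def2-TZVP//B3LYP-D3(BJ)/def2-SVP in the gas phase.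

What does each partner pay at the top of the climb? On the price of distorting the two molecules, the electronic distortion energy of partner A at B3LYP-D3(BJ)/def2-SVP in the gas phase, 19.7 kcal/mol, is larger than that of partner B, 9.3 kcal/mol. Against that stands an electronic interaction energy of -15.5 kcal/mol between the two distorted partners at the transition state at B3LYP-D3(BJ)/def2-SVP in the gas phase. On the orbitals of the two partners, the gap from the HOMO of partner B to the LUMO of partner A at B3LYP-D3(BJ)/def2-SVP, 5.9 eV, is smaller than the gap from the HOMO of partner A to the LUMO of partner B at B3LYP-D3(BJ)/def2-SVP, 7.5 eV.

What does the path itself look like? Along the path the bonds change in one stage. How long are the two new bonds at the saddle point? The optimised structure has N9-C4 at 2.27 Å at the transition state. The forecast of 2.30 Å for N9-C4 is 0.03 Å longer than the calculated value and counts as a hit. The second new bond appears as N6-C7 at 2.08 Å. The forecast of 2.15 Å for N6-C7 is 0.07 Å longer than the calculated value and counts as a hit. For scale, the product end of the path has N9-C4 at 1.37 Å at the product end of the path and N6-C7 at 1.36 Å.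

How far has the step gone at the saddle point? For this question, charges are IAO charges and bond orders are Wiberg bond orders in the IAO basis, at B3LYP-D3(BJ)/def2-SVP. Between the two molecules, partner A has taken up 0.04 e of charge at the transition state, and partner B has given up 0.04 e of charge at the transition state. The new bonds appear as N9-C4 with a bond order of 0.24 at the transition state and N6-C7 with a bond order of 0.34. The bonds of the azide and the alkyne stand as N3-N6 with a bond order of 2.11 and C4-C7 with a bond order of 2.52. N9-C4 stands at 20% of its change in bond order, and N6-C7 stands at 25% of its change in bond order. On average the two forming bonds stand at 23% of their change in bond order, and the calculation has a synchronicity of 0.88 at the transition state. The blind forecast that the transition state would be central does not hold: the saddle point is early.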